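Question: for the ring closure `N/[C:6]([CH:2]=[CH2:8])=[CH:7]\O>>N[C:6]1=[CH:2][CH2:8][CH:7]1O`, how high is the barrier, how long is the new bond at the saddle point, and where on the path does the saddle point lie?

The forecaster could see the two drawn structures, the list of bonds that change, the level and the medium. It could see nothing that the calculation produced. The reactant `[CH2:8]=[CH:2]/[C:6](N)=[CH:7]/O` is an open chain of four carbon atoms, C8, C2, C6 and C7, with an amino group on C6 and a hydroxyl group on C7. The product `N[C:6]1=[CH:2][CH2:8][CH:7]1O` is a four-membered ring. To get there, C7-C8 forms between the two chain ends. C6-C7 drops to a single bond, C6-C2 rises to a double bond, and C2-C8 drops to a single bond.

The forecaster reasoned that this is a ring closure of a conjugated chain in which both ends twist in the same sense until their lobes overlap. It reasoned that closing a small ring and giving up the conjugation would cost energy, so it expected the barrier to stand above those of closures to roomier rings. The forecaster thought that the amino and hydroxyl groups would polarise the chain, and that this could take a small amount off the barrier of the bare chain. The forecaster argued that the ends must twist before the new bond can begin, so it expected a contracted distance between them that would still exceed a single bond. It concluded that the saddle point would be central.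

Now the calculation, geometry at the start. At the saddle point the reacting atoms form a ring of four atoms, and the optimised structure has C7-C8 at 2.15 Å at the transition state, against C7-C8 at 1.57 Å at the product end of the path. The blind forecast of 2.15 Å for C7-C8 at the transition state was exactly right, which counts as a hit.

The next question is how far the bonds have come; the bond orders are of Wiberg's kind, in the IAO basis and the charges are IAO charges, at B3LYP-D3(BJ)/def2-SVP. The saddle point shows C7-C8 with a bond order of 0.54 at the transition state, and around the ring C6-C7 with a bond order of 1.23, C6-C2 with a bond order of 1.51 and C2-C8 with a bond order of 1.35. For the new bond, C7-C8 has covered 53% of the way to its product bond order, and along the path the bonds change in one stage. On the place of the saddle point, the blind forecast that the transition state would be central holds: the saddle point is central.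

The energies remain, and their convention is this: unless something else is named, an energy here is an electronic energy at ωB97M-V/def2-TZVP on geometries from B3LYP-D3(BJ)/def2-SVP in the gas phase, and a barrier is counted from the minimum at the reactant end of the path. The two ends of the path are separated by a 6.0 kcal/mol reaction energy in electronic energy between the minima at the two ends of the path at ωB97M-V/def2-TZVP//B3LYP-D3(BJ)/def2-SVP in the gas phase. On the geometry level itself the climb is a barrier in electronic energy above the minimum at the reactant end of the path at B3LYP-D3(BJ)/def2-SVP in the gas phase that comes to 36.0 kcal/mol. A second functional yields a barrier in electronic energy above the minimum at the reactant end of the path at M06-2X/def2-TZVP//B3LYP-D3(BJ)/def2-SVP in the gas phase that comes to 36.1 kcal/mol. The reference value is a barrier in electronic energy above the minimum at the reactant end of the path at ωB97M-V/def2-TZVP//B3LYP-D3(BJ)/def2-SVP in the gas phase that comes to 35.4 kcal/mol. As to that height, the blind forecast of 39.0 kcal/mol for the barrier in electronic energy above the minimum at the reactant end of the path at ωB97M-V/def2-TZVP//B3LYP-D3(BJ)/def2-SVP in the gas phase was 3.6 kcal/mol too high.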